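A: Start with what the forecaster could see. It had the two drawn structures, the list of bonds that change, the method and the medium. The reactant is `[H]/N=C/C(=C)N=C(C)C`. The product is `[H]/N=C/[N+]([C-]=C)=C(C)C`. It saw no number of the calculation.

B: And what do the drawings alone say?

A: With labels the step is `[H]/N=[CH:9]/[C:5](=C)[N:7]=[C:3](C)C>>[H]/N=[CH:9]/[N+:7](=[C:3](C)C)[C-:5]=C`. C9, the carbon of the iminomethyl group, sits on C5 in the reactant and on N7 in the product. C5-C9 breaks and C9-N7 forms. C5 and N7 are bonded to each other throughout, so the three reacting atoms make a three-membered ring at the saddle point. The product is drawn with a formal negative charge on C5 and a formal positive charge on N7.

B: How did the forecaster reason from that toward a barrier?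

A: The forecaster reasoned that the electrons of the old bond would end up on C5 as a carbanion. It thought that N7 would become an iminium-type nitrogen beside it. In the forecaster's view nothing but the adjacent positive centre could stabilise that negative charge, so it expected a strongly uphill step. The forecaster argued that the neighbouring groups would give too little help to compensate. It also expected poor orbital overlap for a migrating carbon bridging carbon and nitrogen in so small a ring. The barrier should therefore be high, it concluded.

B: And the look of the transition state?

A: The forecaster reasoned that a step so uphill should have a transition state close to the product. It expected the new bond to nitrogen to be near an ordinary single bond in length. The old bond to carbon should by then be well stretched, it thought.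

B: Then the geometry. What does the calculation give for the two bonds?

A: The calculation gives C9-N7 at 1.56 Å and C5-C9 at 1.74 Å at the transition state. For reference it finds C5-C9 measuring 1.48 Å at the reactant end of the path and C9-N7 measuring 1.43 Å at the product end of the path.

B: How far along is each bond electronically?

A: A word on terms: by bond order is meant the Wiberg bond order in the IAO basis, by charge the IAO charge, at B3LYP-D3(BJ)/def2-SVP. By that count, C9-N7 stands at 70% of its change in bond order at the transition state, and C5-C9 stands at 45% of its change in bond order. As an average, on average the two forming and breaking bonds stand at 58% of their change in bond order.

B: Does the charge move the way the drawn product suggests?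

A: On nitrogen the calculation gives N7 with a charge of -0.27 e at the reactant end of the path and then N7 with a charge of -0.05 e at the transition state. On carbon it gives C5 with a charge of 0.10 e at the reactant end of the path and C5 with a charge of -0.02 e at the transition state.

B: What is the shape of the path?

A: According to the calculation, the path runs in two stages through a single transition state, with no minimum between them.

B: Now the energies. On what footing?

A: The convention is this: unless something else is named, an energy here is an electronic energy at ωB97M-V/def2-TZVP on geometries from B3LYP-D3(BJ)/def2-SVP in the gas phase, and a barrier is counted from the minimum at the reactant end of the path. The calculation finds a barrier of 82.9 kcal/mol in electronic energy above the minimum at the reactant end of the path at ωB97M-V/def2-TZVP//B3LYP-D3(BJ)/def2-SVP in the gas phase. For the whole step it finds a reaction energy of 58.0 kcal/mol in electronic energy between the minima at the two ends of the path at ωB97M-V/def2-TZVP//B3LYP-D3(BJ)/def2-SVP in the gas phase.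

B: Go through the guesses one at a time. The height?

A: On the height, the blind forecast of 52.0 kcal/mol for the barrier in electronic energy above the minimum at the reactant end of the path at ωB97M-V/def2-TZVP//B3LYP-D3(BJ)/def2-SVP in the gas phase came out 30.9 kcal/mol too low.

B: The place of the saddle point along the path?

A: On that, the blind forecast that the transition state would be late does not hold: this is a central transition state.

B: The new bond to nitrogen?

A: For that length, the blind forecast of 1.60 Å for C9-N7 at the transition state came out 0.04 Å too long, which counts as a hit.

B: And the bond that is given up?

A: There, the forecast of 2.05 Å for C5-C9 came out 0.31 Å too long.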